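Which bonds have to be made and broken in `C/[N+:8]([CH2-:6])=[CH:9]/[C:2](C)=O.[CH:3]#[CH:1]>>C[N:8]1[CH2:6][CH:1]=[CH:3][C@@H:9]1[C:2](C)=O`? The step drawn here, read from left to right, is a 1,3-dipolar cycloaddition of an azomethine ylide to an alkyne. You make two bonds, C9-C3 and C6-C1, and you break none outright: C3-C1, the triple bond of the alkyne, drops to a double bond. What do the two molecules bring? The alkyne carries one hydrogen on C1 and one on C3. In the ylide, N8 carries the positive charge and a methyl group, with a single bond to C6 and a double bond to C9. C6 is a methylene end with the negative charge. C9 bears one hydrogen and an acetyl group, attached through its carbonyl carbon C2. In the neutral product, N8, C6, C1, C3 and C9 make up a five-membered ring, with N8 singly bonded to C6 and to C9, and C9 is a stereocentre. Each barrier stands above the separated molecules; every barrier here is an electronic energy at B3LYP-D3(BJ)/def2-SVP; nothing was optimised in a solvent model: the gas-phase geometries are kept, and the energy in such a model is computed on them as they are. From the gas phase to a conductor-like polarizable continuum model of acetonitrile this step's barrier goes from 2.9 kcal/mol to 5.6 kcal/mol, a shift of +2.7 kcal/mol with the change of medium. Taking the 142 counted steps of the class together, a median shift of +2.6 kcal/mol is found, and a span of +1.8 kcal/mol to +3.2 kcal/mol for eight of ten; this step, itself counted, lies within that span. For a further step that belongs to this class, add 2.6 kcal/mol to the value in the gas phase, and the result estimates that step's barrier in the conductor-like model of acetonitrile; the margin on that is 0.8 kcal/mol, the span's greatest distance from the median; the margin takes up the spread of the shift: how near a continuum model comes to a real solvent is another matter. This step's barrier by the rule is 2.9 kcal/mol plus 2.6 kcal/mol, which is 5.5 kcal/mol; computed in the conductor-like model of acetonitrile, the barrier is 5.6 kcal/mol; the gap, 0.1 kcal/mol, lies inside the margin; with nothing added the gap would be 2.7 kcal/mol.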